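What has to happen to the atoms in this reaction, and how high is its barrier: `C[Si](C)(C)Oc1cccc(-[c:2]2[n:7][s:1][c:8](=O)[o:9]2)c1>>C[Si](C)(C)Oc1cccc([C:2]#[N+:7][S-:1])c1.O=[C:8]=[O:9]`?

Two bonds have to break, C2-O9 and S1-C8, while C2-N7 and C8-O9 gain multiple-bond character. As drawn, from left to right, this step is a loss of carbon dioxide from a 1,3,4-oxathiazol-2-one to a nitrile sulfide.

Start with the reactant, `C[Si](C)(C)Oc1cccc(-[c:2]2[n:7][s:1][c:8](=O)[o:9]2)c1`. It is a benzene ring with two substituents in a meta relationship. One is a trimethylsilyloxy group: an oxygen joined to the benzene ring and to a silicon that bears three methyl groups. The other is a five-membered heterocycle, attached through one of its carbons. The atoms of that heterocycle run in the order C2, N7, S1, C8, O9, and O9 closes the ring back to C2. C2 bears the aryl group. C8 stands between S1 and O9 and bears an exocyclic carbonyl oxygen. Neither ring carbon bears a hydrogen. The silyl ether and the benzene ring appear unchanged on the two sides of the arrow.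

Cutting C2-O9 and S1-C8 opens the heterocycle at two places and divides it into two fragments. C8, O9 and the carbonyl oxygen make up one product, `O=[C:8]=[O:9]`, in which C8-O9 rises to a double bond, so that C8 now bears two double bonds to oxygen. C2, N7 and S1 remain on the aryl group as the other product, `C[Si](C)(C)Oc1cccc([C:2]#[N+:7][S-:1])c1`. There C2-N7 has become a triple bond, N7 bears a formal positive charge, and S1, now a terminal atom, bears a formal negative charge.

Counted from the reactant at its lowest located minimum; in this class one molecule passes through the saddle point; all at B3LYP-D3(BJ)/def2-SVP, geometries and harmonic frequencies too, as an ideal gas at 298.15 K and 1 atm. A Gibbs free energy of activation adds to the electronic barrier the changes in zero-point energy, thermal enthalpy and, times minus the temperature, entropy. 32.6 kcal/mol in electronic energy, 29.1 kcal/mol in free energy: a correction of -3.5 kcal/mol. One molecule keeps its translation and nearly all its rotation: the entropy term alone comes to -2.0 kcal/mol. Four in five of 197 counted reactions of the class show a correction from -4.0 kcal/mol to -2.9 kcal/mol, median -3.4 kcal/mol; here it lies inside that range. Taking 3.4 kcal/mol off the electronic barrier of each of these reactions gave the one in free energy to within 0.6 kcal/mol in at least four cases in five: the margin to keep. Here: 32.6 kcal/mol less 3.4 kcal/mol leaves 29.2 kcal/mol, against 29.1 kcal/mol computed: 0.1 kcal/mol apart, inside the margin. This step's electronic barrier is better taken from ωB97M-V/def2-TZVP, which on the same geometries gives 40.0 kcal/mol.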